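What does it cost to run the step `CC(C)C[C:9]1=[CH:1][C@@H:3](C)[S:6](=O)(=O)[CH2:7]1>>CC(C)C[C:9](/[CH:1]=[CH:3]\C)=[CH2:7].O=[S:6]=O`, and what does its transition state look like?

The forecaster could see the structures, the bonds that change, the level and the medium, and it could see no number of the calculation. The step drawn here, read from left to right, is a cheletropic loss of sulfur dioxide from a 3-sulfolene to a diene.

The reactant is a five-membered ring of S6, C3, C1, C9 and C7. S6 carries two oxygen atoms, C3 carries a methyl group, C9 carries an isobutyl group, and C7 is a methylene. The ring double bond joins C9 and C1. C3-S6 and C7-S6 break, and sulfur dioxide leaves. C3-C1 and C9-C7 each rise to a double bond, and C1-C9 drops to a single bond. The diene left behind runs over C7, C9, C1 and C3.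

From these structures the forecaster reasoned that the two carbon-sulfur bonds would not lengthen in step. It thought that the secondary carbon C3 would stabilize developing positive or radical character better than the bare methylene C7. C3-S6 was therefore expected to stretch beyond C7-S6 at the transition state. The barrier should reflect the price of weakening two strong carbon-sulfur bonds before delocalization in the transition state could repay it. The forecaster judged that the methyl group on C3 would lower that price somewhat. The forecaster pictured both bonds as stretched at the transition state. It expected a diene not yet planar and a sulfur dioxide not yet linear at that point, mistakenly taking free sulfur dioxide to be linear when it is in fact bent. A transition state of that kind would sit central between reactant and products.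

The answer starts from one convention: barriers are counted from the reactant at its lowest located minimum; unless something else is named they are given in electronic energy, in the gas phase, at M06-2X/def2-TZVP//B3LYP-D3(BJ)/def2-SVP. Between the two sides of the step stands a 22.5 kcal/mol reaction energy in electronic energy between the separate, relaxed molecules of the two sides at M06-2X/def2-TZVP//B3LYP-D3(BJ)/def2-SVP in the gas phase. The climb comes out as a 36.8 kcal/mol barrier in electronic energy above the reactant at its lowest located minimum at M06-2X/def2-TZVP//B3LYP-D3(BJ)/def2-SVP in the gas phase. The blind forecast of 34.0 kcal/mol for the barrier in electronic energy above the reactant at its lowest located minimum at M06-2X/def2-TZVP//B3LYP-D3(BJ)/def2-SVP in the gas phase lies 2.8 kcal/mol under the calculated value. The path runs in one stage.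

What remains is the geometry of the two carbon-sulfur bonds. The sulfone ring has C3-S6 at 1.86 Å at the reactant end of the path and C7-S6 at 1.83 Å. The optimised structure of the saddle has C3-S6 at 2.49 Å at the transition state, and the forecast of 2.50 Å for C3-S6 is 0.01 Å longer than the calculated value and counts as a hit. The second carbon-sulfur bond shows C7-S6 at 2.24 Å, and the forecast of 2.20 Å for C7-S6 is 0.04 Å shorter than the calculated value and counts as a hit.

How far have the bonds come at that point? Charges are IAO charges and bond orders are Wiberg bond orders in the IAO basis, at B3LYP-D3(BJ)/def2-SVP. The two breaking bonds show C3-S6 with a bond order of 0.25 at the transition state and C7-S6 with a bond order of 0.39. The carbon skeleton shows C3-C1 with a bond order of 1.41, C9-C7 with a bond order of 1.33 and C1-C9 with a bond order of 1.45. C3-S6 has covered 66% of the way to its product bond order, and C7-S6 has covered 53% of the way to its product bond order. On average the two breaking bonds stand at 59% of their change in bond order, with a synchronicity of 0.89 at the transition state. The blind forecast that the transition state would be central holds: this is a central transition state.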